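Start with what sits on the reacting atoms in `CC/[CH:4]=[CH:8]/[CH:1]=[CH2:3].CC(=O)OC[CH:5]=[O:9]>>CC[C@@H:4]1[CH:8]=[CH:1][CH2:3][O:9][C@@H:5]1COC(C)=O`. C4 carries an ethyl group and stands at one end of the diene, while C3 at the other end is a plain methylene. C5 is an aldehyde carbon with an acetoxymethyl group on it, and O9 is its carbonyl oxygen.

As drawn, from left to right, this step is a hetero-Diels-Alder reaction of a diene with a heterodienophile.

C4-C5 and C3-O9 are the new bonds. C5-O9, C4-C8 and C1-C3 each drop to a single bond, and C8-C1 rises to a double bond. The product holds a ring of six atoms with O9 in it.

The forecaster reasoned that the ethyl group would raise the diene's frontier orbital a little. It thought that the acetoxymethyl group would make the carbonyl somewhat more electrophilic than a plain alkyl aldehyde. A carbonyl with no acid or metal on its oxygen should be a reluctant partner. The forecaster argued that its pi bond was strong. It also reasoned that charge separation would build up with nothing around to ease it. The forecaster expected a barrier above that of an activated all-carbon cycloaddition.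

For the reaction energy, the forecaster reasoned that two pi bonds would be traded for two sigma bonds. It expected the strong carbonyl pi bond to make the drop smaller than in an all-carbon cycloaddition.

How high is the climb? Here the level is ωB97M-V/def2-TZVP//B3LYP-D3(BJ)/def2-SVP in the gas phase, energies are told in electronic energy and a barrier is measured from the separated molecules, save where something else is named. In this endo transition state the reacting atoms form a ring of six atoms. The calculation arrives at a 23.8 kcal/mol barrier above the separated molecules, in electronic energy at ωB97M-V/def2-TZVP//B3LYP-D3(BJ)/def2-SVP in the gas phase.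

The blind forecast of 26.0 kcal/mol for the barrier in electronic energy above the separated molecules at ωB97M-V/def2-TZVP//B3LYP-D3(BJ)/def2-SVP in the gas phase turned out 2.2 kcal/mol too high.

A practical chemist will want to see how much that height depends on the method. Keeping the structures of the saddle point and of the minima on both sides as B3LYP-D3(BJ)/def2-SVP gave them, the barrier in electronic energy above the separated molecules in the gas phase is 17.8 kcal/mol at B3LYP-D3(BJ)/def2-SVP, 22.2 kcal/mol at M06-2X/6-311+G(d,p), 16.1 kcal/mol at PBE0-D3(BJ)/def2-SVP, 24.8 kcal/mol at ωB97X-D/def2-TZVP and 23.8 kcal/mol at ωB97M-V/def2-TZVP.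

Now start from the method that made the geometries and change one thing at a time. First, going from B3LYP-D3(BJ)/def2-SVP to M06-2X/6-311+G(d,p)//B3LYP-D3(BJ)/def2-SVP, in electronic energy in the gas phase, raises the barrier, counted from the separated molecules, by 4.4 kcal/mol. Next, going from B3LYP-D3(BJ)/def2-SVP to PBE0-D3(BJ)/def2-SVP//B3LYP-D3(BJ)/def2-SVP, in electronic energy in the gas phase, lowers the barrier, counted from the separated molecules, by 1.7 kcal/mol. Finally, going from B3LYP-D3(BJ)/def2-SVP to ωB97X-D/def2-TZVP//B3LYP-D3(BJ)/def2-SVP, in electronic energy in the gas phase, raises the barrier, counted from the separated molecules, by 7.0 kcal/mol.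

Where does the step lead? This step ends with a reaction energy that comes to -22.4 kcal/mol between the minima at the two ends of the path, in electronic energy at ωB97M-V/def2-TZVP//B3LYP-D3(BJ)/def2-SVP in the gas phase. The path also shows a reaction energy that comes to -20.2 kcal/mol between the minima at the two ends of the path, in electronic energy at B3LYP-D3(BJ)/def2-SVP in the gas phase. The step also has a reaction energy that comes to -25.8 kcal/mol between the separate, relaxed molecules of the two sides, in electronic energy at ωB97M-V/def2-TZVP//B3LYP-D3(BJ)/def2-SVP in the gas phase.

The blind forecast of -16.0 kcal/mol for the reaction energy in electronic energy between the separate, relaxed molecules of the two sides at ωB97M-V/def2-TZVP//B3LYP-D3(BJ)/def2-SVP in the gas phase turned out 9.8 kcal/mol too high.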